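Study notes on one group transfer. The forecaster could see the two structures, the bonds that change, the level, the medium and what was asked. It could see no number of the calculation, so every idea of its energies and lengths had to come from the drawing.

The step as drawn is `C/[N:6]=[CH:3]\[C:9](C)=[CH2:1].O=[CH:8]O>>C[N:6]([C:8](=O)O)[CH:3]=[C:9](C)[CH3:1]`. Partner A is `O=[CH:8]O`, which bears H8 and C8, and partner B is `[CH2:1]=[C:9](C)/[CH:3]=[N:6]\C`, which bears C1, C3, N6 and C9.

Reading the drawing: N6 carries a methyl group and is double-bonded to C3, C3 is joined to C9, and C9 carries a methyl group and is double-bonded to the methylene end C1. C8 carries H8, a hydroxyl group and a doubly bonded oxygen. On the product side, the former H8 sits on C1 and C8 sits on N6. C8-H8 breaks, C1-H8 forms and N6-C8 forms, so two bonds form and one breaks. N6-C3 drops to a single bond, C9-C3 rises to a double bond and C1-C9 drops to a single bond. C1, C9, C3, N6, C8 and H8 are the reacting atoms, and they make a ring of six atoms at the transition state.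

The forecaster pictured one concerted cyclic transfer. The forecaster reasoned that H8 would move in a hydride-like sense toward C1 and that the lone pair of N6 would develop onto C8. It thought the methyl groups on N6 and C9 would give some help. It expected the two oxygens on C8 to stabilize positive character there. The forecaster judged the formyl carbon-hydrogen bond strong and unpolarized, and it argued that breaking this bond in concert with the new carbon-nitrogen bond would demand a well-organized cyclic geometry. The forecaster concluded that the barrier would lie above the cost of a polar nucleophilic addition. The forecaster expected a moderately exothermic step, since stronger new bonds would replace a formyl carbon-hydrogen bond and a carbon-nitrogen double bond. The forecaster reasoned that such a step would have a central transition state. It pictured H8 about midway in its transfer and the carbon-nitrogen bond partly made. It guessed one length for the stretched C8-H8 and one for the forming N6-C8.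

Now the calculation. Here the path runs in one stage, and the saddle point carries a single imaginary frequency of 1257i cm-1. On the orbital side, the gap from the HOMO of partner A to the LUMO of partner B at B3LYP-D3(BJ)/def2-SVP, 7.1 eV, is larger than the gap from the HOMO of partner B to the LUMO of partner A at B3LYP-D3(BJ)/def2-SVP, 6.4 eV.

How high is the climb? For all energies from here on, the level is ωB97M-V/def2-TZVP//B3LYP-D3(BJ)/def2-SVP in the gas phase and the energies are given in electronic energy, unless something else is named; a barrier is counted from the separated molecules. The climb can be split between the two distorted partners and their contact: the 22.4 kcal/mol of electronic energy to distort partner A, the 42.5 kcal/mol of electronic energy to distort partner B and the electronic interaction energy of -22.6 kcal/mol between them add up to the barrier of 42.3 kcal/mol in electronic energy above the separated molecules at B3LYP-D3(BJ)/def2-SVP in the gas phase. The figure to keep for this step is a barrier in electronic energy above the separated molecules at ωB97M-V/def2-TZVP//B3LYP-D3(BJ)/def2-SVP in the gas phase that comes to 50.8 kcal/mol. The blind forecast of 38.0 kcal/mol for the barrier in electronic energy above the separated molecules at ωB97M-V/def2-TZVP//B3LYP-D3(BJ)/def2-SVP in the gas phase lies 12.8 kcal/mol under the calculated value.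

Next, the geometry of the saddle point, beginning with the bond that breaks. The path opens with C8-H8 measuring 1.11 Å at the reactant end of the path, and the saddle point has C8-H8 measuring 1.33 Å at the transition state. The forecast of 1.35 Å for C8-H8 is 0.02 Å longer than the calculated value and counts as a hit.

The new bond to nitrogen comes next. The path closes with N6-C8 measuring 1.37 Å at the product end of the path, and the saddle point has N6-C8 measuring 2.02 Å at the transition state. The forecast of 1.90 Å for N6-C8 is 0.12 Å shorter than the calculated value and counts as a hit.

The bond that receives H8 remains, and it comes with C1-H8 measuring 1.43 Å and C1-H8 measuring 1.10 Å at the product end of the path.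

What moves in the imaginary mode? Of the stretching of the three forming and breaking bonds in the imaginary mode, C1-H8 makes up 49%. Of the stretching of the three forming and breaking bonds in the imaginary mode, C8-H8 makes up 49%. Of the stretching of the three forming and breaking bonds in the imaginary mode, N6-C8 makes up 2%.

How far has each bond travelled at the saddle point? For this question, the charges are IAO charges and the bond orders are of Wiberg's kind, in the IAO basis, at B3LYP-D3(BJ)/def2-SVP. The three bonds that form or break carry C1-H8 with a bond order of 0.41 at the transition state, N6-C8 with a bond order of 0.37 and C8-H8 with a bond order of 0.50. The three bonds of the skeleton carry N6-C3 with a bond order of 1.40, C9-C3 with a bond order of 1.44 and C1-C9 with a bond order of 1.34.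

Bond by bond on the way to the product: C1-H8 has covered 43% of the way to its product bond order. Next, N6-C8 has covered 32% of the way to its product bond order. For the breaking bond, C8-H8 has covered 44% of the way to its product bond order. The three forming and breaking bonds have made 40% of their change in bond order on average. The blind forecast that the transition state would be central does not hold: the saddle point is early.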